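What the forecaster could see was the drawing and the list of bonds that change, and what it could not see was any number. The step as drawn is `[CH2:1]=[N+:8]=[N-:3].CC(C)[C:9]#[C:5]C>>CC(C)[C:9]1=[C:5](C)[N:3]=[N:8][CH2:1]1`. The step drawn here, read from left to right, is a 1,3-dipolar cycloaddition of a diazo compound to an alkyne. Partner A is `[CH2:1]=[N+:8]=[N-:3]`, which bears C1, N3 and N8, and partner B is `C[C:5]#[C:9]C(C)C`, which bears C5 and C9. C1 is the carbon of the diazo group, N8 its central nitrogen and N3 its terminal nitrogen. C9 bears the isopropyl group and C5 bears the methyl group. Two bonds form, C1-C9 and N3-C5, and the product is a ring of five atoms: C1, C9, C5, N3 and N8. C1-N8 drops to a single bond, and C9-C5 is drawn triple in partner B and double in the product.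

The forecaster reasoned that the alkyl groups would raise the frontier orbitals of partner B. It reasoned that partner B would then be a poorer match for the diazo compound. The isopropyl group on C9 should also stand in the way of C1. Both effects should push the barrier above that of a bare alkyne. For the lengths, the forecaster reasoned that C1 would carry the largest orbital coefficient of its end of the dipole. It expected C1-C9 to be the tighter of the two forming bonds and N3-C5 the looser contact. The isopropyl group was thought to keep C1-C9 from closing further. The forecaster argued that trading two pi bonds for two sigma bonds would make the step strongly exothermic. It concluded that the transition state should lie early, with both forming bonds still long.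

What has to be known before any of this can be judged? One thing is whether a single saddle point joins the two sides at all. The path has a single stage, and the saddle point shows a single imaginary frequency of 450i cm-1. What does that motion stretch? Of the stretching of the two forming bonds in the imaginary mode, C1-C9 makes up 64%, and of the stretching of the two forming bonds in the imaginary mode, N3-C5 makes up 36%.

How long is the contact between the two carbons? The optimised structure has C1-C9 measuring 2.25 Å at the transition state, and the forecast of 2.20 Å for C1-C9 came out 0.05 Å too short, which counts as a hit. And the contact between nitrogen and carbon? Here the structure has N3-C5 measuring 2.35 Å. The forecast of 2.35 Å for N3-C5 came out exactly right, which counts as a hit.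

Geometry says nothing yet about the cost. Unless something else is named, barriers are counted from the separated molecules and given in electronic energy, in the gas phase, at ωB97M-V/def2-TZVP//B3LYP-D3(BJ)/def2-SVP. What does it take to bring the partners into that shape, and what do they pay back? The 17.4 kcal/mol of electronic energy to distort partner A, the 11.2 kcal/mol of electronic energy to distort partner B and the electronic interaction energy of -12.4 kcal/mol between them add up to the barrier of 16.2 kcal/mol in electronic energy above the separated molecules at B3LYP-D3(BJ)/def2-SVP in the gas phase. Does the height depend on the method? Keeping the structures of the saddle point and of the minima on both sides as B3LYP-D3(BJ)/def2-SVP gave them, the barrier in electronic energy above the separated molecules in the gas phase is 16.2 kcal/mol at B3LYP-D3(BJ)/def2-SVP, 20.8 kcal/mol at B3LYP/6-31G(d), 17.4 kcal/mol at PBE0-D3(BJ)/def2-TZVP, 19.9 kcal/mol at ωB97X-D/6-311+G(d,p) and 19.6 kcal/mol at ωB97M-V/def2-TZVP. The blind forecast of 21.0 kcal/mol for the barrier in electronic energy above the separated molecules at ωB97M-V/def2-TZVP//B3LYP-D3(BJ)/def2-SVP in the gas phase came out 1.4 kcal/mol too high, which counts as a hit. The step as a whole comes with a -55.9 kcal/mol reaction energy between the separate, relaxed molecules of the two sides, in electronic energy at ωB97M-V/def2-TZVP//B3LYP-D3(BJ)/def2-SVP in the gas phase.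

One question remains: where on the path does the saddle point stand? Lengths need a yardstick, and so do charges. Bond orders are Wiberg bond orders in the IAO basis and charges are IAO charges, at B3LYP-D3(BJ)/def2-SVP. Has charge moved on the carbon of the diazo group? The path starts with a charge of -0.42 e on C1 at the reactant end of the path, and the saddle point has a charge of -0.29 e on C1 at the transition state. The finished ring has C1-C9 measuring 1.49 Å at the product end of the path and N3-C5 measuring 1.43 Å. In terms of bonding, the saddle point has C1-C9 with a bond order of 0.31 at the transition state and N3-C5 with a bond order of 0.24. The bonds of the partners stand at C1-N8 with a bond order of 1.32, C9-C5 with a bond order of 2.50 and N8-N3 with a bond order of 2.29. How far have the new bonds come? C1-C9 has covered 30% of the way to its product bond order, and N3-C5 has covered 22% of the way to its product bond order. Over both, the two forming bonds have made 26% of their change in bond order on average. The blind forecast that the transition state would be early holds: the transition state is early.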